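What changes in the reduction by `[BH3-:6][NH3+:5]` when the ketone `C[C:1](=[O:3])CC1OCCO1` is swapped for `COC(=O)OCC(C)=O`?

Begin with what the drawings show. Each ketone has its carbonyl carbon C1 double-bonded to O3, and C1 also carries a methyl group and a methylene carbon. The two molecules differ only in what stands on that methylene. In the first ketone it is a ring of carbons and oxygens, joined through the carbon that bears both oxygens. In the methoxycarbonyloxy member an oxygen stands on the methylene, and that oxygen leads on to a carbonyl carbon with a methoxy group. So the change sits next to C1, one atom away, and lies on none of the atoms that react.

Now the reagent. In both reactions H6 goes from B6 to C1 and H5 goes from N5 to O3. H6-C1 and H5-O3 form, while B6-H6 and H5-N5 break.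

The forecaster reasoned that an oxygen on the carbon next to C1 would draw electron density from C1 and would make it a better hydride acceptor. It expected the carbonate to reinforce that pull. The forecaster thought the pull of the ring oxygens in the member with the ring would be weakened by the intervening methylene. The forecaster concluded that the methoxycarbonyloxy member would have the lower barrier and guessed a size for the gap.

Unless something else is named, an energy here is an electronic energy at ωB97M-V/def2-TZVP on geometries from B3LYP-D3(BJ)/def2-SVP in the gas phase, and a barrier is counted from the separated molecules. The blind forecast that the methoxycarbonyloxy member would have the lower barrier holds: the barrier in electronic energy above the separated molecules at ωB97M-V/def2-TZVP//B3LYP-D3(BJ)/def2-SVP in the gas phase for the 1,3-dioxolan-2-yl member, 7.0 kcal/mol, is higher than that for the methoxycarbonyloxy member, 5.0 kcal/mol. On the size of the gap, the blind forecast of 2.0 kcal/mol for the gap by which the methoxycarbonyloxy member would lie below the other, both barriers taken in electronic energy above the separated molecules at ωB97M-V/def2-TZVP//B3LYP-D3(BJ)/def2-SVP in the gas phase, came out exactly right, which counts as a hit. From one member to the other, the barrier in electronic energy above the separated molecules at ωB97M-V/def2-TZVP//B3LYP-D3(BJ)/def2-SVP in the gas phase of the methoxycarbonyloxy member lies 2.0 kcal/mol below that of the 1,3-dioxolan-2-yl member. Beside that, the barrier in electronic energy above the separated molecules at B3LYP-D3(BJ)/def2-SVP in the gas phase for the 1,3-dioxolan-2-yl member, 0.8 kcal/mol, is higher than that for the methoxycarbonyloxy member, -1.6 kcal/mol.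

Now look inside each transition state. Charges are IAO charges and bond orders are Wiberg bond orders in the IAO basis, at B3LYP-D3(BJ)/def2-SVP. The group stands on the carbon next to C1. The bond to look at now is H6-C1, which forms on that atom. The share of its change in bond order that H6-C1 has made at the transition state of the methoxycarbonyloxy member, 49%, is larger than that at the transition state of the 1,3-dioxolan-2-yl member, 43%. The bond that hands H6 over is B6-H6, and here the share of its change in bond order that B6-H6 has made at the transition state of the 1,3-dioxolan-2-yl member, 45%, is smaller than that at the transition state of the methoxycarbonyloxy member, 52%. Within each member, at the transition state of the methoxycarbonyloxy member, B6-H6 and H6-C1 are about equally far along, and B6-H6 and H6-C1 are about equally far along at the transition state of the 1,3-dioxolan-2-yl member.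

Then comes the transfer of H5. The two members are about the same in the share of its change in bond order that H5-O3 has made, the share of its change in bond order that H5-N5 has made, the charge on H5, the charge on N5, the charge on H6 and the charge on O3, all at the transition state. Inside each member, at the transition state of the methoxycarbonyloxy member, H5-O3 and H5-N5 are about equally far along, and at the transition state of the 1,3-dioxolan-2-yl member, H5-O3 and H5-N5 are about equally far along. Setting the two transfers against each other in the methoxycarbonyloxy member, B6-H6 is further along than H5-N5 at the transition state of the methoxycarbonyloxy member.

As for where the step ends, the reaction energy in electronic energy between the separate, relaxed molecules of the two sides at ωB97M-V/def2-TZVP//B3LYP-D3(BJ)/def2-SVP in the gas phase for the methoxycarbonyloxy member, -22.9 kcal/mol, is lower than that for the 1,3-dioxolan-2-yl member, -21.4 kcal/mol.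

That leaves the two atoms that H6 moves between. At C1, the charge on C1 at the transition state of the 1,3-dioxolan-2-yl member, 0.32 e, is more positive than that at the transition state of the methoxycarbonyloxy member, 0.29 e. At B6, the charge on B6 at the transition state of the methoxycarbonyloxy member, -0.13 e, is more positive than that at the transition state of the 1,3-dioxolan-2-yl member, -0.18 e.

Does the charge on B6 go along with the barrier in this pair?

In this pair the lower barrier in electronic energy above the separated molecules at ωB97M-V/def2-TZVP//B3LYP-D3(BJ)/def2-SVP in the gas phase goes with the less negative charge on B6 at the transition state.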